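`C[C:2](=[O:4])[C:3](c1ccco1)=[C:10]=[O:7].[CH:1]#[CH:8]`

I replaced the propyl group on C3 with a 2-furyl group: what does that do to the reaction?

How far can one group on C3 reach into a step in which C3 itself gains no new bond?

Good question, and the place to begin is the drawing. Here is the step for the 2-furyl member: `C[C:2](=[O:4])[C:3](c1ccco1)=[C:10]=[O:7].[CH:1]#[CH:8]>>C[c:2]1[o:4][cH:1][cH:8][c:10](=[O:7])[c:3]1-c1ccco1`. The starting molecule is `C[C:2](=[O:4])[C:3](=[C:10]=[O:7])c1ccco1`; its propyl counterpart is `CCC[C:3](=[C:10]=[O:7])[C:2](C)=[O:4]`, and each meets `[CH:1]#[CH:8]`. Two bonds form: O4-C1 ties the carbonyl oxygen O4 to one end of the triple bond, and C10-C8 ties the other end to C10, the carbon that carries O7. The ring closes, and the product is `Cc1occc(=O)c1-c1ccco1`.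

Now place the change. The varied group sits on C3. That atom gains no new bond, yet it is bonded directly to C10 and to C2, and C10 gains a new bond while C2 carries O4, which gains one too. That leaves three open questions. How does the barrier respond? What happens at the transition state, bond by bond? Where does the step end?

Take the barrier to begin with. Barriers are counted from the separated molecules; unless something else is named they are given in electronic energy, in the gas phase, at ωB97M-V/def2-TZVP//B3LYP-D3(BJ)/def2-SVP. For this pair, from the propyl member to the 2-furyl member the barrier in electronic energy above the separated molecules at ωB97M-V/def2-TZVP//B3LYP-D3(BJ)/def2-SVP in the gas phase goes down by 1.7 kcal/mol, from 25.0 kcal/mol to 23.3 kcal/mol.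

Now the transition states, one member at a time. By bond order is meant the Wiberg bond order in the IAO basis, by charge the IAO charge, at B3LYP-D3(BJ)/def2-SVP. As for their place on the path, the transition state is early in both members. C10 stands directly on C3. The bond to ask about next is C10-C8, with O4-C1 as the one to hold against it. In the 2-furyl member, how do these two compare? At the transition state of the 2-furyl member, C10-C8 is further along than O4-C1.

And when the members are laid side by side, does anything at the transition state stand apart? Set beside each other, the two members are about the same in the mean share of their change in bond order that the two forming bonds have made, the charge on O4, the charge on C10, the charge on C1, the charge on C8 and the synchronicity, all at the transition state.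

Where does the step end? The reaction energy in electronic energy between the separate, relaxed molecules of the two sides at ωB97M-V/def2-TZVP//B3LYP-D3(BJ)/def2-SVP in the gas phase for the propyl member, -59.0 kcal/mol, and that for the 2-furyl member, -59.5 kcal/mol, are about the same.

A last look goes back to the barrier: the barrier in electronic energy above the separated molecules at B3LYP-D3(BJ)/def2-SVP in the gas phase for the propyl member, 18.2 kcal/mol, and that for the 2-furyl member, 17.5 kcal/mol, are about the same.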